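Bonds to make and break in `COC(=O)Oc1cn[c:3]([N:5]=[N+:2]=[N-:6])[n:1]c1>>COC(=O)Oc1cn[c:3]2[n:5][n:2][n:6][n:1]2c1`: N1-N6 has to form, and no bond breaks outright. Other bonds change order in the same step: C3-N5 gains double-bond character, N2-N5 and N1-C3 become single bonds in the product's Kekulé form, and N2-N6, though still double in that form, changes its computed bond order too.

Now the reactant, piece by piece. The six-membered ring holds four carbons and two nitrogens. C3 is the carbon between those two nitrogens, and N1 is one of them. C3 bears the azide, which runs from C3 through N5 and N2 to N6, drawn with a formal plus on N2 and a formal minus on N6. The carbon across the ring from C3 carries the methyl carbonate group, and that group takes part in none of the bonds that change. The other ring nitrogen is placed like N1, so closure onto it gives the same product.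

Next, follow N6, the open end of the azide. N1 is bonded to C3, so joining N6 to N1 closes a ring through C3, N5, N2, N6 and N1. The drawn product is a fused pair of rings: a five-membered ring of four nitrogens and one carbon, sharing an edge with the six-membered ring. The two shared atoms are C3 and N1. N1 then has three neighbours: C3, N6 and a ring carbon. The drawn product carries no formal charges. No atom enters or leaves, so reactant and product are isomers, and the whole event is one ring closure within one molecule.

How high is the saddle point between the open azide and the closed ring?

Each number in a solvent rests on single points at the gas-phase geometries, in electronic energy at B3LYP-D3(BJ)/def2-SVP, and is set against the gas phase; the barrier is counted from the minimum at the reactant end of the path; up to 0.5 kcal/mol counts as about the same. The calculation gives a barrier of 25.1 kcal/mol in the gas phase for closing N1-N6. For acetonitrile, the conductor-like model lowers the barrier by 1.2 kcal/mol; SMD lowers it by 2.0 kcal/mol. For toluene, the conductor-like model lowers the barrier by 0.6 kcal/mol; SMD lowers it by 1.2 kcal/mol. In the conductor-like model the barrier comes out 0.6 kcal/mol lower in acetonitrile than in toluene. The charges are IAO charges. The labelled atoms are the ring nitrogen N1, the ring carbon C3 that bears the azide, and the three azide nitrogens N5, N2 and N6; at them N1-N6 forms, C3-N5 gains double-bond character, N2-N5 and N1-C3 become single bonds in the Kekulé form and N2-N6 changes its computed bond order. Signs aside, the labelled atoms bear 0.38 e less charge at the transition state than at the reactant end of the path. Take 100 steps computed alike whose labelled atoms bear over 0.10 e less charge, signs aside, at the transition state: acetonitrile in the conductor-like model lowers the barrier in 31 of them, leaves it about the same in 38 and raises it in 31; this step is among the 31 with the lower barrier; in SMD acetonitrile lowers this step's barrier.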